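I look at the drawing, `O=C(c1ccc([C:2]#[N+:6][S-:8])cc1)C(F)(F)F.[CH:5]#[CH:4]>>O=C(c1ccc(-[c:2]2[n:6][s:8][cH:4][cH:5]2)cc1)C(F)(F)F`, and name the bonds. C2-C5 forms. S8-C4 forms. No bond is drawn as breaking outright. The triple bond C2-N6 and the triple bond C5-C4 both end up inside the new ring. I count that ring in the product: it is five-membered. The benzene ring and its trifluoromethyl ketone group are drawn alike on both sides, so I leave them alone.

The step drawn here, read from left to right, is a 1,3-dipolar cycloaddition of a nitrile sulfide to an alkyne.

Now I want one number, and I have to decide what it means. How high is the saddle point? How does that height depend on the kind of energy, on the level, on the medium? Where does the step end?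

Energies are given in electronic energy at ωB97M-V/def2-TZVP//B3LYP-D3(BJ)/def2-SVP in the gas phase, unless something else is named, and a barrier is counted from the separated molecules. I begin with the bare quantity, and the calculation finds a barrier of 9.7 kcal/mol in electronic energy above the separated molecules at ωB97M-V/def2-TZVP//B3LYP-D3(BJ)/def2-SVP in the gas phase.

I keep the saddle point and change the kind of energy, one move at a time. Zero-point energy goes in next, and I write down a barrier of 10.4 kcal/mol in electronic energy with zero-point energy above the separated molecules at ωB97M-V/def2-TZVP//B3LYP-D3(BJ)/def2-SVP in the gas phase.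

The enthalpy of activation is the heat content of the saddle point minus that of the separated molecules, with zero-point and thermal motion included. I note a barrier of 9.8 kcal/mol in enthalpy above the separated molecules at ωB97M-V/def2-TZVP//B3LYP-D3(BJ)/def2-SVP in the gas phase.

The next move brings a barrier of 20.2 kcal/mol in free energy (harmonic, 1 atm) above the separated molecules at ωB97M-V/def2-TZVP//B3LYP-D3(BJ)/def2-SVP in the gas phase.

I change the treatment of the low modes. That step brings a barrier of 20.6 kcal/mol in free energy (low modes after Grimme, 1 atm) above the separated molecules at ωB97M-V/def2-TZVP//B3LYP-D3(BJ)/def2-SVP in the gas phase.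

Then I change the standard state, starting with the harmonic form. I arrive at a barrier of 18.3 kcal/mol in free energy (harmonic, 1 M) above the separated molecules at ωB97M-V/def2-TZVP//B3LYP-D3(BJ)/def2-SVP in the gas phase.

With the Grimme treatment, the same change brings a barrier of 18.7 kcal/mol in free energy (low modes after Grimme, 1 M) above the separated molecules at ωB97M-V/def2-TZVP//B3LYP-D3(BJ)/def2-SVP in the gas phase.

Back to electronic energy, and now the level is what I vary. On the geometries optimised at B3LYP-D3(BJ)/def2-SVP, the saddle point's and those of the minima on both sides, the barrier in electronic energy above the separated molecules in the gas phase comes to 6.2 kcal/mol at B3LYP-D3(BJ)/def2-SVP, 9.6 kcal/mol at M06-2X/6-31G(d), 5.5 kcal/mol at PBE0-D3(BJ)/def2-SVP, 9.5 kcal/mol at ωB97X-D/def2-SVP and 9.7 kcal/mol at ωB97M-V/def2-TZVP.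

I also want each one as a shift against the level of the geometry. Going from B3LYP-D3(BJ)/def2-SVP to M06-2X/6-31G(d)//B3LYP-D3(BJ)/def2-SVP, in electronic energy in the gas phase, raises the barrier, counted from the separated molecules, by 3.4 kcal/mol. Going from B3LYP-D3(BJ)/def2-SVP to PBE0-D3(BJ)/def2-SVP//B3LYP-D3(BJ)/def2-SVP, in electronic energy in the gas phase, moves the barrier, counted from the separated molecules, by 0.7 kcal/mol, which counts as about the same. Going from B3LYP-D3(BJ)/def2-SVP to ωB97X-D/def2-SVP//B3LYP-D3(BJ)/def2-SVP, in electronic energy in the gas phase, raises the barrier, counted from the separated molecules, by 3.3 kcal/mol.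

The medium is the last thing I vary, with two continuum models for each of two solvents. Going from the gas phase to a conductor-like polarizable continuum model of toluene at B3LYP-D3(BJ)/def2-SVP, in electronic energy, raises the barrier, counted from the separated molecules, by 1.2 kcal/mol, and going from the gas phase to the SMD (solvation model based on density) continuum model of toluene at B3LYP-D3(BJ)/def2-SVP, in electronic energy, raises the barrier, counted from the separated molecules, by 1.5 kcal/mol. Now the other solvent. Going from the gas phase to a conductor-like polarizable continuum model of acetonitrile at B3LYP-D3(BJ)/def2-SVP, in electronic energy, raises the barrier, counted from the separated molecules, by 2.3 kcal/mol, and going from the gas phase to the SMD (solvation model based on density) continuum model of acetonitrile at B3LYP-D3(BJ)/def2-SVP, in electronic energy, raises the barrier, counted from the separated molecules, by 2.1 kcal/mol.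

That leaves the far end of the path, where the ring is closed.

The step has a -77.9 kcal/mol reaction energy in electronic energy between the minima at the two ends of the path at B3LYP-D3(BJ)/def2-SVP in the gas phase.

The calculation ends on a -85.9 kcal/mol reaction energy in electronic energy between the minima at the two ends of the path at ωB97M-V/def2-TZVP//B3LYP-D3(BJ)/def2-SVP in the gas phase.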